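Start with the groups as drawn in `CC(C)[C:8](=[O:2])[CH:6]=[C:5]=[O:1].CO[C:3]#[CH:4]>>CO[c:3]1[c:5](=[O:1])[cH:6][c:8](C(C)C)[o:2][cH:4]1`: an isopropyl group sits on C8, the carbon that holds the ketone oxygen O2, and a methoxy group sits on C3, one end of the alkyne, while C4, the other end, carries one hydrogen. The step drawn here, read from left to right, is a [4+2] cycloaddition of an alpha-oxoketene with an alkyne to a 4H-pyran-4-one.

The oxoketene `CC(C)[C:8](=[O:2])[CH:6]=[C:5]=[O:1]` reads as a short chain: the isopropyl group, then C8 with its double bond to O2, then C6 with one hydrogen, then C5, which is double-bonded to both C6 and O1. The alkyne `[CH:4]#[C:3]OC` has just two reacting carbons, C3 and C4, joined by a triple bond. The reacting ends of the chain are therefore O2 and C5. O2 has C8 as its neighbour, and that carbon holds the isopropyl group. C5 has O1 and C6 as its neighbours.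

Two bonds form, and they tie both ends of the chain to the alkyne. O2-C4 joins the ketone oxygen to the alkyne carbon with the hydrogen, and C5-C3 joins the ketene carbon to the alkyne carbon with the methoxy group. No atom leaves, and every atom of both molecules ends up in the product.

The other changes lie in bonds that are already there. O2-C8 drops to a single bond. C6-C5 drops to a single bond. C8-C6 rises to a double bond. C4-C3 is a triple bond in the alkyne and a double bond in the product.

Now walk round the ring of `CO[c:3]1[cH:4][o:2][c:8](C(C)C)[cH:6][c:5]1=[O:1]`: O2, C4, C3, C5, C6, C8 and back to O2, six atoms in all. C5 holds O1 as the ring ketone, and C3, right beside it, holds the methoxy group. C8, beside the ring oxygen O2, holds the isopropyl group. C4 and C6 each hold their hydrogen.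

The drawing settles what is connected to what. It leaves two questions open. How far have O2-C4 and C5-C3 come at the saddle point, and where does this step stand among its like?

Counted from the complex of the two partners, the energies are electronic, at B3LYP-D3(BJ)/def2-SVP in the gas phase; how far a bond has come is measured by the share made of its change in Wiberg bond order from end to end of the path. This step's barrier is 22.6 kcal/mol and its reaction energy -62.2 kcal/mol. The saddle point has O2-C4 at 2.18 Å (bond order 0.21) and C5-C3 at 2.13 Å (bond order 0.29). The 286 steps of its class, computed alike, have a median of 24% for how far the two forming bonds have come at the saddle point, and eight of ten lie between 15% and 27%; here it is 24% on the mean: this step lies inside that span. Cut in two at their median reaction energy, -58.4 kcal/mol, these steps part so: the more downhill half has its saddle points at a median of 23%, the other half at 25%: in this class the bonds have come less far at the saddle points of the more downhill steps; this step is of the more downhill half. Over 159 classes computed alike the classes' saddle points lie at a median of 26% in the most downhill third of the classes, by their median reaction energies (-108.0 kcal/mol to -34.6 kcal/mol), of 39% in the middle third and of 51% in the third at the uphill end (-9.5 kcal/mol to +38.3 kcal/mol); this step's class, at -58.4 kcal/mol, stands in the first third; for related steps textbooks know this direction, the more downhill the earlier the saddle point, as the Hammond postulate. Over the steps of this step's class the bond in O2-C4's place is the further along at the saddle point in 0 of every 100, the one in C5-C3's place in 66; in 34 the two are level or no call can be made; for this step no call can be made. In this step's class the bonds have come within 9 points of the class's median in eight of ten or more of the steps: so much to allow for on a next step of the class; less far the more downhill that next step is.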